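`[Pd+:1]([c:2]1cnnc2c1cc(cc2)-c1cc(NS(=O)(c2ccccc2)=O)c(nc1)OC)(<-[OH:5][B-:3](O)(O)[c:4]1ccc(cc1)F)<-[P:6](C)(C)C`

This case turns on two bonds, Pd1-C4 and C4-B3, in the following step: `[Pd+:1]([c:2]1cnnc2c1cc(cc2)-c1cc(NS(=O)(c2ccccc2)=O)c(nc1)OC)(<-[OH:5][B-:3](O)(O)[c:4]1ccc(cc1)F)<-[P:6](C)(C)C>>[Pd:1](<-[P:6](C)(C)C)([c:4]1ccc(cc1)F)(<-[OH:5][B:3](O)O)[c:2]1c2cc(-c3cnc(OC)c(NS(c4ccccc4)(=O)=O)c3)ccc2nnc1` C4 leaves B3 for Pd1. The change drawn is a transmetalation from boron to palladium. Palladium carries a positive charge in the drawing and holds C2 of a fused pair of six-membered rings with two adjacent ring nitrogens. That ring system bears a pyridine ring with a methoxy group and a phenylsulfonyl amide. P6 belongs to trimethylphosphine. Boron carries a negative charge and holds three hydroxyl groups, O5 among them, along with C4 of a fluorophenyl ring. O5 also sits on palladium, tying the two centres together. The drawing leaves it out, but C4 bridges B3 and Pd1 from the start. Both energies and geometries stem from OrbMol v2, which is a neural network potential.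

The forecaster read palladium as a cationic, three-coordinate centre whose vacant site C4 already partly filled, with the aryl group pre-organised and O5 tying boron to the metal. The electron-rich C4-B3 bond of the borate looked long from the outset, which made the step a short slide of the fluorophenyl group with no ligand needing to leave. The main cost, in this view, lay in bringing C4 opposite the strongly donating phosphine, which resists a tight bond, while boron moved towards planarity. The para fluorine and the remote sulfonamide arm seemed to count for little, and together these thoughts pointed to a modest barrier. The forecaster also judged the step clearly downhill, as a real palladium-aryl bond formed, the charge separation of the start collapsed and neutral boric acid stayed on as a weak oxygen donor. Two aryl groups side by side on palladium, an aryl opposite phosphine and the weak hold of O5 trimmed that release somewhat. For the saddle point, the forecaster pictured C4 bridging both atoms, with the forming bond still stretched and the breaking bond well extended.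

The potential approximates ωB97M-V/def2-TZVPD. The first reading concerns the bond that forms. Pd1-C4 passes from 2.31 Å through 2.13 Å in the transition state to 2.04 Å. The forecast of 2.22 Å for the forming bond at the transition state came out 0.09 Å too long. The second concerns the bond that breaks. C4-B3 moves from 1.66 Å at the start to 2.00 Å in the transition state. The forecast of 1.88 Å for the breaking bond at the saddle point ended up 0.12 Å too short. At the saddle point C4 stands opposite P6, and O5 opposite C2. At the start Pd1-O5 is 2.12 Å, at the saddle point 2.14 Å. The sum of the three oxygen-boron-oxygen angles at B3 reads 344° at the transition state, against 329° at the start and 360° at the end. The angle C2-Pd1-O5 goes from 170° at the start to 168° at the saddle and to 171° at the end. The angle Pd1-C4-B3 moves from 82° at the start to 76° at the saddle.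

The energies complete the account. Values are gas-phase electronic energy, counted from the starting minimum. This step carries a 9.6 kcal/mol barrier. The barrier is that of a single initial conformer. For the barrier the guess was 10.0 kcal/mol, 0.4 kcal/mol too high. The step ends 10.1 kcal/mol below its start, which leaves 19.7 kcal/mol for the reverse step. The guess for the end minus the start, -15.0 kcal/mol, lay 4.9 kcal/mol too low. The other steps of the cycle were not calculated.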